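Bonds to make and break, read straight from `C[B:4](C)[CH2:7]/[CH:1]=[CH:2]/c1ccc([N+](=O)[O-])cc1>>C[B:4](C)[C@@H:2](c1ccc([N+](=O)[O-])cc1)[CH:1]=[CH2:7]`: B4-C2 forms and B4-C7 breaks. The step drawn here, read from left to right, is a 1,3-borotropic shift of an allylboron compound. The carbon chain has its own two changes: C7-C1 rises to a double bond and C1-C2 drops to a single bond. That is the complete list, four bonds spread over four atoms: B4, C7, C1 and C2.

Reactant, for later me. B4 is a three-coordinate boron carrying two methyl groups and the methylene carbon C7, and nothing else. C7 has two hydrogens and a single bond to C1. C1 and C2 are the alkene carbons, each with one hydrogen, joined by a double bond drawn trans, with C7 on C1 and the aryl group on C2 across that double bond from each other. The aryl group is a phenyl ring attached to C2 through one ring carbon, with a nitro group para to that carbon. The nitro group is drawn with a formal positive charge on nitrogen and a formal negative charge on one oxygen, and the molecule as a whole is neutral. The reactant has no stereocentre as drawn.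

Product, what is new in it. B4 is attached to C2, and C1 with C7 makes up a vinyl group with a methylene end. C2 bears four different groups, namely B4, the aryl group, C1 and one hydrogen, so it is a new stereocentre, drawn as a single configuration. The boron is three-coordinate on both sides, and reactant and product are isomers: one molecule on the left, one on the right, with the methyl groups, the nitro group and every hydrogen on the atoms that held them.

B3LYP-D3(BJ)/def2-SVP for energies, geometries and harmonic frequencies alike, an ideal gas at 298.15 K and 1 atm; in this class one molecule passes through the saddle point, and barriers count from the reactant at its lowest located minimum. The Gibbs free energy of activation is the electronic barrier plus the changes in zero-point energy and thermal enthalpy, plus the entropy term, which is minus the temperature times the change in entropy. 16.2 kcal/mol in electronic energy, 20.1 kcal/mol in free energy: a correction of +3.9 kcal/mol. One molecule keeps its translation and nearly all its rotation: the entropy term alone comes to +3.8 kcal/mol. 131 reactions counted for the class: a median correction of +2.8 kcal/mol, four in five between +1.4 kcal/mol and +4.1 kcal/mol; here it lies inside that range. Among these reactions a correction of +2.8 kcal/mol brought the electronic barrier to the one in free energy, within a margin of 1.4 kcal/mol, in at least four cases in five. Here: 19.0 kcal/mol by the sum, 20.1 kcal/mol by the calculation: 1.1 kcal/mol apart, inside the margin.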